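How much does a ring-forming reaction respond to a group that sits one carbon away from the reacting aldehyde carbon?

Here is the reaction as drawn for the fluoro member: `Cl[C:1]([CH:6]=[CH2:2])=[CH2:3].FC[CH:5]=[O:7]>>FC[C@H:5]1[CH2:2][CH:6]=[C:1](Cl)[CH2:3][O:7]1`. The two starting materials are the chlorinated diene `[CH2:2]=[CH:6][C:1](=[CH2:3])Cl` and the aldehyde `[O:7]=[CH:5]CF`. Every member uses that same diene, and the chlorine stays on C1 throughout. Two bonds form in each member. C2-C5 joins one end of the diene to the aldehyde carbon, and C3-O7 joins the other end of the diene to the aldehyde oxygen. The reacting atoms form a ring of six atoms at the transition state. In the drawn product, the ring runs O7, C5, C2, C6, C1, C3 and back to O7. Reading the two drawings against each other, C6-C1 rises to a double bond. C2-C6 drops to a single bond, C1-C3 drops to a single bond, and C5-O7 drops to a single bond.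

What changes from member to member is the group on the carbon attached to C5. That carbon stands outside the new ring, and as drawn none of its bonds is made or broken. In the fluoro member it carries one fluorine atom. The other three members carry a ring in that place. The aldehyde `O=CCc1ccoc1` has the 3-furyl group, a five-membered ring containing one oxygen. The aldehyde `O=CCc1ccncc1` has the 4-pyridyl group, a six-membered ring with one nitrogen opposite the point of attachment. The aldehyde `O=CCc1c(F)c(F)c(F)c(F)c1F` has the pentafluorophenyl group, a six-membered carbon ring with fluorine on all five free positions. As a synthetic chemist, I sort them by what is drawn. Two members contain fluorine, one directly on the side-chain carbon and one out on the ring. The other two have a ring containing oxygen or nitrogen.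

The first question is how high the climb is, and how far apart the four members stand. Unless something else is named, barriers are counted from the separated molecules and given in electronic energy, in the gas phase, at ωB97M-V/def2-TZVP//B3LYP-D3(BJ)/def2-SVP. Setting the first two members side by side, the barrier in electronic energy above the separated molecules at ωB97M-V/def2-TZVP//B3LYP-D3(BJ)/def2-SVP in the gas phase for the fluoro member, 23.8 kcal/mol, is lower than that for the 3-furyl member, 25.8 kcal/mol. The two remaining members form the next pair, and the barrier in electronic energy above the separated molecules at ωB97M-V/def2-TZVP//B3LYP-D3(BJ)/def2-SVP in the gas phase for the 4-pyridyl member, 24.8 kcal/mol, and that for the pentafluorophenyl member, 24.3 kcal/mol, are about the same. Across the series, the calculation gives a range of 2.0 kcal/mol between the lowest and the highest value of the barrier in electronic energy above the separated molecules at ωB97M-V/def2-TZVP//B3LYP-D3(BJ)/def2-SVP in the gas phase in the series.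

Does the overall reaction energy change from member to member along with the barrier? The fluoro aldehyde comes out with a reaction energy for the fluoro member of -30.5 kcal/mol in electronic energy between the separate, relaxed molecules of the two sides at ωB97M-V/def2-TZVP//B3LYP-D3(BJ)/def2-SVP in the gas phase. The next aldehyde gives a reaction energy for the 3-furyl member of -29.2 kcal/mol in electronic energy between the separate, relaxed molecules of the two sides at ωB97M-V/def2-TZVP//B3LYP-D3(BJ)/def2-SVP in the gas phase. Then comes a reaction energy for the 4-pyridyl member of -29.9 kcal/mol in electronic energy between the separate, relaxed molecules of the two sides at ωB97M-V/def2-TZVP//B3LYP-D3(BJ)/def2-SVP in the gas phase. The fourth aldehyde has a reaction energy for the pentafluorophenyl member of -29.6 kcal/mol in electronic energy between the separate, relaxed molecules of the two sides at ωB97M-V/def2-TZVP//B3LYP-D3(BJ)/def2-SVP in the gas phase.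

Now for a look inside the transition states, where bond orders are Wiberg bond orders in the IAO basis and charges are IAO charges, at B3LYP-D3(BJ)/def2-SVP. Where does each one stand on the way from the two starting materials to the ring? The transition state is central in all four members. The two forming bonds have made 42% of their change in bond order on average at the transition state of the fluoro member, and the two forming bonds have made 43% of their change in bond order on average at the transition state of the 3-furyl member. The two forming bonds have made 42% of their change in bond order on average at the transition state of the 4-pyridyl member, and the two forming bonds have made 42% of their change in bond order on average at the transition state of the pentafluorophenyl member.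

Next comes one distance, the gap across which the new carbon-oxygen bond is forming. The optimised structures have a C3-O7 distance of 2.04 Å at the transition state of the fluoro member and a C3-O7 distance of 2.03 Å at the transition state of the 3-furyl member. Beside these stand a C3-O7 distance of 2.04 Å at the transition state of the 4-pyridyl member and a C3-O7 distance of 2.02 Å at the transition state of the pentafluorophenyl member.

How evenly do the two new bonds develop in each member? The calculation assigns a synchronicity of 0.88 at the transition state of the fluoro member and a synchronicity of 0.87 at the transition state of the 3-furyl member. The other two members show a synchronicity of 0.86 at the transition state of the 4-pyridyl member and a synchronicity of 0.88 at the transition state of the pentafluorophenyl member.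

That leaves the charges. C5 is the reacting atom bonded to the carbon that bears the varied group. What charge does it carry at the transition state? The computed values are 0.15 e on C5 at the transition state of the fluoro member and 0.17 e on C5 at the transition state of the 3-furyl member. The remaining pair carries 0.17 e on C5 at the transition state of the 4-pyridyl member and 0.17 e on C5 at the transition state of the pentafluorophenyl member.

And what about its neighbour, the aldehyde oxygen? The first pair has -0.44 e on O7 at the transition state of the fluoro member and -0.45 e on O7 at the transition state of the 3-furyl member. The second pair has -0.45 e on O7 at the transition state of the 4-pyridyl member and -0.44 e on O7 at the transition state of the pentafluorophenyl member.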